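`Clc1cccc([C:5]2=[CH:8][C@@H:9]([B:6]3OCCO3)[CH:4]=[CH:1]2)c1`

The bonds to make and to break, B6-C4 and B6-C9, stand in this drawing: `Clc1cccc([C:5]2=[CH:8][C@@H:9]([B:6]3OCCO3)[CH:4]=[CH:1]2)c1>>Clc1cccc([C:5]2=[CH:1][C@H:4]([B:6]3OCCO3)[CH:9]=[CH:8]2)c1`. The step drawn here, read from left to right, is a [1,5]-sigmatropic shift of a boryl group around a cyclopentadiene ring. The two sides of this step are mirror images of one molecule, which a drawing without stereo marks does not show: the step is degenerate.

What is the molecule on the left? Its five-membered carbon ring runs from C5 to C8, C9, C4 and C1, and back to C5. C5-C8 and C4-C1 are drawn as double bonds, and C9 is the one saturated ring carbon.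

What sits at the reacting atoms? C9 bears one hydrogen and the boron atom B6. B6 has three bonds as drawn: one to C9 and one to each of two oxygens. A two-carbon bridge links these oxygens, and a second five-membered ring closes, made of B6, the two oxygens and the two bridge carbons. C4, a ring neighbour of C9, bears one hydrogen. C5 carries a phenyl ring with chlorine in a meta position, and its two ring neighbours, C8 and C1, bear one hydrogen each.

Which bonds answer in the ring? B6-C9 breaks and B6-C4 forms, which carries boron from C9 to its neighbour C4. C9-C8 rises to a double bond and C1-C5 rises to a double bond, while C4-C1 drops to a single bond and C5-C8 drops to a single bond.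

What is new in the product? C4 is now the saturated ring carbon, bearing hydrogen and B6, and C9 bears hydrogen alone.

On geometries from B3LYP-D3(BJ)/def2-SVP throughout: electronic energies in the gas phase, with barriers from the reactant at its lowest located minimum. This step's barrier is 14.0 kcal/mol at B3LYP/def2-SVP and 13.4 kcal/mol at B3LYP-D3(BJ)/def2-SVP: it moves by -0.6 kcal/mol. The moves of 92 steps computed alike in its class have the median +0.1 kcal/mol; eight of ten moves range from -0.9 kcal/mol to +0.8 kcal/mol: this step lies inside that span. The class's median move, +0.1 kcal/mol, is slight, and the allowance is what counts; for a next step computed alike, put the B3LYP-D3(BJ)/def2-SVP barrier at the B3LYP/def2-SVP barrier plus the class's median, allowance 1.0 kcal/mol: of the steps counted, eight of ten or more bear that out. This step's own two misses: 0.6 kcal/mol with nothing added, 0.7 kcal/mol with the median added (14.1 kcal/mol against 13.4 kcal/mol); the second is within the allowance; for this one step adding the median widens the miss. This step does not belong to the 92 steps counted.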